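`COc1ccccc1[C@:8]1(C)[CH2:1][C:4](=O)[O:5]1`

On the drawing, a methyl group and an ortho-methoxyphenyl group both sit on C8, which is bonded to the methylene carbon C1 and the ring oxygen O5: `COc1ccccc1[C@:8]1(C)[CH2:1][C:4](=O)[O:5]1>>COc1ccccc1[C:8](C)=[CH2:1].O=[C:4]=[O:5]`.

The step drawn here, read from left to right, is a loss of carbon dioxide from a beta-lactone ([2+2] cycloreversion to an alkene).

The reactant is a four-membered ring of C8, C1, C4 and O5, and C8 is its one stereocentre. C4 is the carbonyl carbon, bonded to C1 and O5 and carrying the exocyclic oxygen. The methoxy group stands on the aryl ring ortho to the attachment point at C8. Two ring bonds break, C1-C4 and C8-O5, and these are opposite sides of the ring. C1-C8 rises to a double bond, which makes the alkene, with C1 as its terminal methylene end. O5-C4 rises to a double bond, and C4 with its two oxygens is the carbon dioxide. The alkene has no stereocentre, as C8 now carries a double bond.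

Every structure stays as optimised in the gas phase; a solvent model changes the energy alone; the level is B3LYP-D3(BJ)/def2-SVP throughout, and the kind of energy is electronic; every barrier is taken from the reactant at its lowest located minimum. From the gas phase to a conductor-like polarizable continuum model of toluene this step's barrier goes from 30.1 kcal/mol to 26.3 kcal/mol; that makes a shift of -3.8 kcal/mol. Among the steps counted for the class, 172 in all, a median shift of -2.1 kcal/mol is found, and a span of -3.5 kcal/mol to -0.3 kcal/mol for eight of ten; this step is one of the counted; it lies below that span. Turning to a further step of this class, take 2.1 kcal/mol off the value in the gas phase, and the result estimates that step's barrier in the conductor-like model of toluene; that estimate has a margin of 1.8 kcal/mol, the span's greatest distance from the median; the margin tells how well the one medium's barrier can stand in for the other's, nothing on the continuum model's accuracy; more than half of the median shift is margin here (1.8 kcal/mol of 2.1 kcal/mol): the direction carries to a further step, the size much less so. This step's barrier by the rule is 30.1 kcal/mol less 2.1 kcal/mol, which is 28.0 kcal/mol, and the calculation in the conductor-like model of toluene has 26.3 kcal/mol, and that leaves 1.7 kcal/mol, inside the margin; the barrier in the gas phase, left as it is, lies 3.8 kcal/mol from the value computed in the conductor-like model of toluene; a step past the span's end nearer the median may still be inside the margin, which goes by the longer side. With the geometries unchanged, a better level, ωB97M-V/def2-TZVP, gives this step a gas-phase barrier of 37.2 kcal/mol.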